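To the forecaster the first thought was that an N-H bond of ammonia would have to add across a carbon-carbon single bond. It reasoned that such an addition should be difficult in itself. The forecaster argued that the four-membered ring and the ketone carbon should ease it somewhat.

The structures themselves are quickly read. The reactants are `C[CH:2]1OC(N)[C:7]1=O` and `[NH3:6]`, and the product is the single open-chain molecule `C[CH2:2]OC(N)[C:7](=O)[NH2:6]`. C2 and C7 are neighbours in a ring of four atoms that also holds an oxygen atom and a carbon atom bearing an amino group. C2 carries a methyl group, and C7 is the carbonyl carbon. Four bonds change between the two sides. C7-N6 forms and C2-H6 forms. N6-H6 breaks and C2-C7 breaks. The four reacting atoms make a ring of four at the saddle point.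

The forecaster pictured N6 attacking C7 as a nucleophile would attack a ketone, with C2 expected to be the leaving fragment. It reasoned that C2 should take on carbanion character as C2-C7 stretches, and that H6 would be needed to quench it. The forecaster thought that ammonia would give up its hydrogen reluctantly, so that C2-H6 should still be long at the saddle point. It expected C2-C7 to be clearly stretched there. The forecaster judged that the transition state would be central. For the barrier it expected a height below what an ordinary carbon-carbon bond would demand and above that of a simple addition to a carbonyl group.

Now the geometry of the saddle point. The calculation gives 1.69 Å for C2-H6 and 1.56 Å for C7-N6 and 1.15 Å for N6-H6 and 2.23 Å for C2-C7 at the transition state. For reading the bonds beyond their lengths, the bond orders are of Wiberg's kind, in the IAO basis and the charges are IAO charges, at B3LYP-D3(BJ)/def2-SVP on the data set's geometries. On how far each carbon-centred bond has come: C2-C7 stands at 72% of its change in bond order at the transition state, and C2-H6 stands at 25% of its change in bond order. For the two bonds at nitrogen, C7-N6 stands at 63% of its change in bond order, and N6-H6 stands at 38% of its change in bond order. Across the set, on average the four forming and breaking bonds stand at 50% of their change in bond order. The calculation also gives a charge of -0.24 e on C2 and a charge of 0.40 e on C7.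

The question of height comes next. A word on conventions: what follows is electronic energy at B3LYP-D3/TZVP in the gas phase wherever nothing else is named, with each barrier counted from the separate reactants, each as the data set optimised it on its own. The energies are the RGD1 data set's own, at B3LYP-D3/TZVP; the set assigned the saddle point to this reaction with a trained classifier and reports no path followed from it at a DFT level; bond orders and charges are ours, at B3LYP-D3(BJ)/def2-SVP on the data set's geometries. The calculation gives a barrier of 47.7 kcal/mol in electronic energy at B3LYP-D3/TZVP in the gas phase (above the separate reactants, each as the data set optimised it on its own). For the balance of the two sides it gives a reaction energy of -37.6 kcal/mol in electronic energy at B3LYP-D3/TZVP in the gas phase (between the molecules of the two sides, each as the data set optimised it on its own). The way back shows a reverse barrier of 85.3 kcal/mol in electronic energy at B3LYP-D3/TZVP in the gas phase (above the product as the data set optimised it on its own).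

That leaves the verdicts, item by item. On the height: the blind forecast of 43.0 kcal/mol for the barrier in electronic energy at B3LYP-D3/TZVP in the gas phase (above the separate reactants, each as the data set optimised it on its own) came out 4.7 kcal/mol too low. On the ring bond: the blind forecast of 2.05 Å for C2-C7 at the transition state came out 0.18 Å too short. On the new bond to hydrogen: the forecast of 1.45 Å for C2-H6 came out 0.24 Å too short. On the look of the saddle point: the blind forecast that the transition state would be central holds: the transition state is central.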